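The forecaster could see no number of the calculation: no energy, no distance, no charge. What it could see were the structures, the bonds that change, the level and the medium. The reaction in front of it is `CCC[NH2+:7][BH3-:6].C1CC1[CH:1]=[O:9]>>CCC[NH:7][BH2:6].C1CC1[CH2:1][OH:9]`. The step drawn here, read from left to right, is a transfer of two hydrogens from an amine borane to a carbonyl group. To keep the two molecules apart by name, partner A is `[BH3-:6][NH2+:7]CCC`, which bears H7, H6, B6 and N7, and partner B is `[O:9]=[CH:1]C1CC1`, which bears C1 and O9.

What do the drawings themselves say? In partner A, N7 carries the propyl chain and two hydrogens, one of them H7. B6 carries three hydrogens, one of them H6, and the drawing puts a formal plus on N7 and a formal minus on B6. Partner B is an aldehyde. Its aldehyde carbon bears a three-membered carbon ring. C1 is that aldehyde carbon, double-bonded to O9. Two bonds form, H7-O9 and H6-C1, and two break, H7-N7 and B6-H6. C1-O9 drops to a single bond in the alcohol. On the product side neither N7 nor B6 carries a formal charge.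

How high should the barrier be? The forecaster reasoned that the propyl group would enrich the nitrogen and make the boron hydrides more hydridic. That should lower the barrier a little. The cyclopropyl ring should slightly reduce the electrophilicity of C1 and should raise the barrier a little. The forecaster judged that these two effects would largely offset. The barrier would then be governed by the cost of bending the two partners into a cyclic geometry. The loss of translational and rotational freedom should come on top of that cost.

What should the changing bonds look like at the saddle point? The forecaster reasoned that the hydrogen on boron should move ahead of the hydrogen on nitrogen. H7-N7 would then be lengthened only slightly, and H7-O9 would still be long. Over both transfers the forecaster expected a central transition state.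

Now the saddle point of the calculation, a genuine one with a single imaginary frequency of 736i cm-1. Where does H7 stand? Partner A opens with an H7-N7 distance of 1.03 Å at the reactant end of the path, and the saddle point has an H7-N7 distance of 1.16 Å at the transition state. The forecast of 1.10 Å for H7-N7 was 0.06 Å too short, which counts as a hit.

On the oxygen side the alcohol ends with an H7-O9 distance of 0.97 Å at the product end of the path, and the saddle point has an H7-O9 distance of 1.34 Å at the transition state. The forecast of 1.60 Å for H7-O9 was 0.26 Å too long.

And the hydrogen on boron? H6 starts from a B6-H6 distance of 1.23 Å at the reactant end of the path, and the saddle point has a B6-H6 distance of 1.39 Å at the transition state beside an H6-C1 distance of 1.35 Å. The alcohol then has an H6-C1 distance of 1.11 Å at the product end of the path.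

How do the electrons stand at that point? For this question, the charges are IAO charges and the bond orders are of Wiberg's kind, in the IAO basis, at B3LYP-D3(BJ)/def2-SVP. The two bonds that form show an H7-O9 bond order of 0.31 at the transition state and an H6-C1 bond order of 0.46. The two that break show an H7-N7 bond order of 0.58 and a B6-H6 bond order of 0.48. The carbonyl bond and the bond between boron and nitrogen appear with a C1-O9 bond order of 1.32 and a B6-N7 bond order of 0.92.

How do the frontier orbitals of the partners compare? The gap from the HOMO of partner B to the LUMO of partner A at B3LYP-D3(BJ)/def2-SVP, 7.4 eV, is larger than the gap from the HOMO of partner A to the LUMO of partner B at B3LYP-D3(BJ)/def2-SVP, 6.4 eV. As for the charge between the two molecules, partner A has given up 0.29 e of charge at the transition state, and partner B has taken up 0.29 e of charge at the transition state. On the aldehyde, the calculation starts from O9 with a charge of -0.42 e at the reactant end of the path and arrives at O9 with a charge of -0.57 e at the transition state. On the amine borane it starts from B6 with a charge of -0.36 e at the reactant end of the path and arrives at B6 with a charge of -0.16 e at the transition state.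

Where on the path does the saddle point lie? Along the path the bonds change in one stage. For the hydrogen moving from boron to carbon, H6-C1 has covered 48% of the way to its product bond order at the transition state, and B6-H6 has covered 51% of the way to its product bond order. For the hydrogen moving from nitrogen to oxygen, H7-O9 has covered 31% of the way to its product bond order, and H7-N7 has covered 30% of the way to its product bond order. Over the whole set, the four forming and breaking bonds have made 40% of their change in bond order on average. The blind forecast that the transition state would be central does not hold: the transition state is early.

That leaves the energies. For these, here the level is B3LYP-D3(BJ)/def2-TZVP//B3LYP-D3(BJ)/def2-SVP in the gas phase, energies are told in free energy (harmonic, 1 M) and a barrier is measured from the separated molecules, save where something else is named. The step as a whole comes with a reaction energy of -16.2 kcal/mol between the separate, relaxed molecules of the two sides, in free energy (harmonic, 1 M) at B3LYP-D3(BJ)/def2-TZVP//B3LYP-D3(BJ)/def2-SVP in the gas phase. As for the climb to the saddle point, the barrier in free energy (harmonic, 1 M) above the separated molecules in the gas phase, always with the saddle point and the minima on both sides as optimised at B3LYP-D3(BJ)/def2-SVP, comes to 10.1 kcal/mol at B3LYP-D3(BJ)/def2-SVP, 14.3 kcal/mol at M06-2X/6-311+G(d,p), 15.1 kcal/mol at M06-2X/def2-TZVP, 11.9 kcal/mol at ωB97X-D/def2-SVP and 14.7 kcal/mol at B3LYP-D3(BJ)/def2-TZVP. The blind forecast of 27.0 kcal/mol for the barrier in free energy (harmonic, 1 M) above the separated molecules at B3LYP-D3(BJ)/def2-TZVP//B3LYP-D3(BJ)/def2-SVP in the gas phase was 12.3 kcal/mol too high.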